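`C1CC1[NH2+:8][BH3-:3].C[C:9](c1ncco1)=[O:4]`

The amine borane partner carries a cyclopropyl ring on N8. The same nitrogen bears H8 and one further hydrogen, and its remaining bond goes to B3, which bears three hydrogens, H3 among them. As drawn, N8 has a formal positive charge and B3 a formal negative charge. In the ketone partner, C9 is the carbonyl carbon. It bears a methyl group, the double bond to O4 and a five-membered ring with one ring nitrogen and one ring oxygen, joined through the ring carbon that lies between these two atoms. The reaction as drawn is `C1CC1[NH2+:8][BH3-:3].C[C:9](c1ncco1)=[O:4]>>C1CC1[NH:8][BH2:3].C[C@@H:9](c1ncco1)[OH:4]`.

As drawn, from left to right, this step is a transfer of two hydrogens from an amine borane to a carbonyl group.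

H3 and H8 start on the neighbouring atoms B3 and N8 and end on the neighbouring atoms C9 and O4. For H3, B3-H3 breaks and H3-C9 forms. For H8, H8-N8 breaks and H8-O4 forms. C9-O4 drops to a single bond. Neither N8 nor B3 carries a formal charge in `[BH2:3][NH:8]C1CC1`. In `C[C@H:9]([OH:4])c1ncco1`, C9 is drawn as a stereocentre bearing the former H3, O4, the methyl group and the five-membered ring. The cyclopropyl ring, the methyl group and the five-membered ring hold none of the bonds that are drawn as forming or breaking.

Throughout, bond orders are Wiberg bond orders in the IAO basis and charges are IAO charges. For the energies, the level is B3LYP-D3(BJ)/def2-SVP in the gas phase, the energies are given in electronic energy and a barrier is counted from the complex of the two partners, unless something else is named.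

Where on the path does the transition state lie? The transition state comes at 44% of the stretch of the path in which the bonds change. How far have the bond changes come there? Judged by how far the bond changes have come at the transition state, 42% on average (under 40% early, over 60% late), the transition state is central; the per cent of the stretch says where it lies on the way, which is another measure. The path runs in one stage.

What do the bonds around H3 and H8 look like at that place on the path? 44% into the stretch of the path in which the bonds change, the electronic energy at B3LYP-D3(BJ)/def2-SVP in the gas phase stands at 13.5 kcal/mol above the complex of the two partners; H8-O4 is 1.33 Å long (bond order 0.32), H3-C9 is 1.38 Å long (0.43), H8-N8 is 1.16 Å long (0.57), B3-H3 is 1.39 Å long (0.48).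

How high is the barrier? The climb comes out as a 13.5 kcal/mol barrier in electronic energy above the complex of the two partners at B3LYP-D3(BJ)/def2-SVP in the gas phase. Beside it stands a 17.2 kcal/mol barrier in electronic energy above the complex of the two partners at ωB97M-V/def2-TZVP//B3LYP-D3(BJ)/def2-SVP in the gas phase.

Then the bonds to look at are H8-O4 and H3-C9, with H8-N8 and B3-H3 beside them. 74% into the stretch of the path in which the bonds change, the electronic energy at B3LYP-D3(BJ)/def2-SVP in the gas phase stands at 2.0 kcal/mol below the complex of the two partners; H8-O4 is 0.98 Å long (bond order 0.76), H3-C9 is 1.12 Å long (0.79), H8-N8 is 1.75 Å long (0.11), B3-H3 is 1.70 Å long (0.12).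

The point at 74% of that stretch is not the path's end: its energy stands 12.1 kcal/mol above the minimum at the product end of the path. The path as a whole has a -14.1 kcal/mol reaction energy in electronic energy between the minima at the two ends of the path at B3LYP-D3(BJ)/def2-SVP in the gas phase.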